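We begin with what the drawing gives us, so let us put the step on the board: `C[C:1](=O)[N:2](C)/[C:3](C)=[N:5]/C1OCCO1>>C[C:1](=O)[N:5](C1OCCO1)/[C:3](C)=[N:2]/C`. On the left, N2 carries a methyl group and the acetyl group, whose carbonyl carbon is C1. C3 carries a methyl group, and N5 carries the acetal carbon of the dioxolane ring. Across the arrow, C1-N5 forms and C1-N2 breaks; N2-C3 rises to a double bond and C3-N5 drops to a single bond. The step drawn here, read from left to right, is a 1,3-shift of an acyl group between the two nitrogens of an amidine.

What would we say from the structures alone? The forecaster reasoned that the lone pair on N5 would attack C1 as C1-N2 lengthens. It expected a tight, bent geometry with poor overlap to hold the barrier up. It also expected the electrophilic carbonyl close to the nucleophilic nitrogen to keep the barrier below a bond-homolysis cost. The forecaster reasoned that the acetal carbon on N5 would weaken donation into the amide carbonyl. It expected the acetyl group and that carbon to get in each other's way on one nitrogen. It thought a methyl group on the imine nitrogen would suit the double bond slightly better. The forecaster concluded that the product should be slightly less stable than the reactant.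

We fix one convention: energies are given in electronic energy at ωB97M-V/def2-TZVP//B3LYP-D3(BJ)/def2-SVP in the gas phase, unless something else is named, and a barrier is counted from the reactant at its lowest located minimum. The calculation arrives at a barrier of 29.7 kcal/mol in electronic energy above the reactant at its lowest located minimum at ωB97M-V/def2-TZVP//B3LYP-D3(BJ)/def2-SVP in the gas phase. As for the height of the climb, the blind forecast of 30.0 kcal/mol for the barrier in electronic energy above the reactant at its lowest located minimum at ωB97M-V/def2-TZVP//B3LYP-D3(BJ)/def2-SVP in the gas phase lies 0.3 kcal/mol over the calculated value and counts as a hit.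

Now we change the kind of energy. Zero-point energy enters, and we write a barrier of 28.1 kcal/mol in electronic energy with zero-point energy above the reactant at its lowest located minimum at ωB97M-V/def2-TZVP//B3LYP-D3(BJ)/def2-SVP in the gas phase. Next on the board comes a barrier of 28.0 kcal/mol in enthalpy above the reactant at its lowest located minimum at ωB97M-V/def2-TZVP//B3LYP-D3(BJ)/def2-SVP in the gas phase. The harmonic treatment then gives a barrier of 29.0 kcal/mol in free energy (harmonic, 1 atm) above the reactant at its lowest located minimum at ωB97M-V/def2-TZVP//B3LYP-D3(BJ)/def2-SVP in the gas phase. Grimme's treatment of the low modes brings a barrier of 28.3 kcal/mol in free energy (low modes after Grimme, 1 atm) above the reactant at its lowest located minimum at ωB97M-V/def2-TZVP//B3LYP-D3(BJ)/def2-SVP in the gas phase. Going from electronic energy to free energy (low modes after Grimme, 1 atm) at B3LYP-D3(BJ)/def2-SVP in the gas phase lowers the barrier, counted from the reactant at its lowest located minimum, by 1.4 kcal/mol. For dissolved molecules the standard state of a free energy is a fixed reference concentration, and the other choice is a fixed reference pressure. At that concentration we write a barrier of 29.0 kcal/mol in free energy (harmonic, 1 M) above the reactant at its lowest located minimum at ωB97M-V/def2-TZVP//B3LYP-D3(BJ)/def2-SVP in the gas phase. The low-mode treatment there brings a barrier of 28.3 kcal/mol in free energy (low modes after Grimme, 1 M) above the reactant at its lowest located minimum at ωB97M-V/def2-TZVP//B3LYP-D3(BJ)/def2-SVP in the gas phase.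

Where does the count start? So far it starts at the lowest minimum of the reactant. The path has a starting point of its own, and from that minimum we read a barrier of 28.8 kcal/mol in electronic energy above the minimum at the reactant end of the path at ωB97M-V/def2-TZVP//B3LYP-D3(BJ)/def2-SVP in the gas phase.

Last comes where the step leads. We find a reaction energy of 4.0 kcal/mol in electronic energy between the minima at the two ends of the path at B3LYP-D3(BJ)/def2-SVP in the gas phase. The calculation gives a reaction energy of 4.4 kcal/mol in electronic energy between the minima at the two ends of the path at ωB97M-V/def2-TZVP//B3LYP-D3(BJ)/def2-SVP in the gas phase. We also write a reaction energy of 2.4 kcal/mol in electronic energy between the separate, relaxed molecules of the two sides at ωB97M-V/def2-TZVP//B3LYP-D3(BJ)/def2-SVP in the gas phase. The blind forecast of 3.0 kcal/mol for the reaction energy in electronic energy between the separate, relaxed molecules of the two sides at ωB97M-V/def2-TZVP//B3LYP-D3(BJ)/def2-SVP in the gas phase lies 0.6 kcal/mol over the calculated value and counts as a hit.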